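Take nothing on trust here, and begin with what stands on the page. The reaction as drawn is `Clc1cccc([N:4]=[N+:6]=[N-:3])c1.FC(F)(F)[C:5]#[C:9]C(F)(F)F>>FC(F)(F)[c:5]1[n:4](-c2cccc(Cl)c2)[n:6][n:3][c:9]1C(F)(F)F`. On the left stands a chain of three nitrogens: N4, N6, N3. N4 is the atom bonded to the benzene ring, and that ring carries a chlorine in the meta position. N6, in the middle of the chain, carries the formal plus charge, and N3, at its open end, carries the formal minus charge. The other molecule is short: C5 and C9 are joined by a triple bond, and each of them carries a trifluoromethyl group. The two ends of that triple bond bear the same group, whereas the two ends of the nitrogen chain differ: only N4 has a ring on it.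

Now read across the arrow. The product as drawn holds a five-membered ring. Walk round it: N4, N6, N3, C9, C5, and back to N4. N4-C5 and N3-C9 are the new bonds, and no bond is drawn as broken. N6 gains no new partner in the drawing: it stays between N4 and N3. The atoms to watch are N4 and C5 on one side, N3 and C9 on the other.

As drawn, from left to right, this step is a 1,3-dipolar cycloaddition of an azide to an alkyne.

Now for the figures, and the terms they stand on. What follows is electronic energy at B3LYP-D3(BJ)/def2-SVP in the gas phase, with each barrier counted from the complex of the two partners, wherever nothing else is named. By bond order is meant the Wiberg bond order in the IAO basis. Along the path the bonds change in one stage.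

Take the two new bonds by their atoms. How far apart do N4 and C5 stand on the climb, and N3 and C9? At 26% of the stretch of the path in which the bonds change, the electronic energy at B3LYP-D3(BJ)/def2-SVP in the gas phase is 14.3 kcal/mol above the complex of the two partners, with N4-C5 at 2.26 Å (bond order 0.20), N3-C9 at 2.23 Å (0.21).

Where does the transition state lie? 33% of the stretch of the path in which the bonds change lies before the transition state.

And by the bond orders of N4-C5 and N3-C9, is it early or late? At the transition state the two forming bonds stand, on average, at 21% of their change in bond order; under 40% counts as early and over 60% as late, so it is early; the per cent of the stretch measures something else, the place on the way.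

How high is it, and what does a second level of theory make of it? The calculation finds a barrier of 14.7 kcal/mol at B3LYP-D3(BJ)/def2-SVP in the gas phase, in electronic energy, above the complex of the two partners, next to a barrier of 18.2 kcal/mol at ωB97M-V/def2-TZVP//B3LYP-D3(BJ)/def2-SVP in the gas phase, in electronic energy, above the complex of the two partners.

Past the top, a sceptic looks at the same atoms again. What do N4-C5 and N3-C9 measure on the far side of the barrier? At 97% of the stretch of the path in which the bonds change, the electronic energy at B3LYP-D3(BJ)/def2-SVP in the gas phase is 42.0 kcal/mol below the complex of the two partners, with N4-C5 at 1.47 Å (bond order 1.15), N3-C9 at 1.38 Å (1.27).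

Is that all? The path goes on beyond the point at 97% of that stretch: the energy there is still 27.2 kcal/mol above the minimum at the product end of the path. The calculation puts the step as a whole at a reaction energy of -69.2 kcal/mol at B3LYP-D3(BJ)/def2-SVP in the gas phase, in electronic energy, between the minima at the two ends of the path.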